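Which bonds have to be made and broken between the labelled atoms of `[CH:1]#[N+:6][NH-:2].c1ccc([C:8](c2ncco2)=[O:7])cc1>>c1ccc([C@@:8]2(c3ncco3)[NH:2][N:6]=[CH:1][O:7]2)cc1`? The step drawn here, read from left to right, is a 1,3-dipolar cycloaddition of a nitrile imine to a carbonyl group. Two bonds have to be made, C1-O7 and N2-C8. And what has to be broken? No bond breaks outright: C1-N6 is drawn triple on the left and double on the right, and O7-C8 drops to a single bond.

What are the two molecules you start from? One is a nitrile imine, a chain of C1, N6 and N2. C1 bears one hydrogen and N2 bears one hydrogen; N6 has the formal plus charge and N2 the formal minus charge. The other is a ketone, with C8 as the carbonyl carbon and O7 as its oxygen. C8 bears a phenyl group and an oxazole ring, and that ring is bonded to C8 through its carbon between the ring oxygen and the ring nitrogen.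

Now read the product. Which atoms make up its new ring? C1, N6, N2, C8 and O7, five in all, and the drawing puts no formal charge on any of them. In that ring N2 is bonded to N6, C8 and a hydrogen. And C8? You can count four different substituents on it: O7, N2, the phenyl group and the oxazole ring, and the drawing gives this centre one definite configuration.

A barrier is counted from the separated molecules; every barrier here is an electronic energy at B3LYP-D3(BJ)/def2-SVP; the structures are the gas-phase ones throughout, and a solvent model is laid on them in single-point calculations. This step's barrier is 4.7 kcal/mol in the gas phase and 6.2 kcal/mol in a conductor-like polarizable continuum model of toluene: a change of +1.5 kcal/mol. Among the steps counted for the class, 54 in all, the same change of medium shifts the barrier by +1.6 kcal/mol in the median, and by +1.0 kcal/mol to +2.1 kcal/mol in eight of ten; this step, itself counted, lies within that span. If a further step of this class is in question, the estimate of the barrier in the conductor-like model of toluene is the value in the gas phase plus 1.6 kcal/mol, plus or minus 0.6 kcal/mol, the span's greatest distance from the median; the margin speaks of the shift alone and leaves open whether the continuum model is right. Taking this step as the case, 4.7 kcal/mol plus 1.6 kcal/mol is 6.3 kcal/mol, and the calculation in the conductor-like model of toluene has 6.2 kcal/mol, so that 0.1 kcal/mol lies between the two, inside the margin; with nothing added the gap would be 1.5 kcal/mol.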